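`C/[C:8](=[CH:5]/[C:4](C1OCCO1)=[O:2])[O:6][SiH:9](C)C`

O2-Si9 forms in this reaction: `C/[C:8](=[CH:5]/[C:4](C1OCCO1)=[O:2])[O:6][SiH:9](C)C>>C[C:8](/[CH:5]=[C:4](/C1OCCO1)[O:2][SiH:9](C)C)=[O:6]`. O6-Si9 breaks in the same step. The step drawn here, read from left to right, is a 1,5-shift of a silyl group between the two oxygens of a silyl enol ether of a 1,3-dicarbonyl compound.

The reactant is a silyl enol ether at one end and a ketone at the other, and the atoms in play run O6, C8, C5, C4, O2. C8 carries a methyl group, O6 and a double bond to C5. C5 carries one hydrogen and is joined to C4 by a single bond. C4 carries the carbonyl oxygen O2 and a dioxolane ring, attached through the ring carbon that stands between the two ring oxygens. That ring has five members, two oxygens and three carbons, and none of its bonds changes in the step. Si9 carries one hydrogen and two methyl groups; it is bonded to O6, and O2 bears no silicon. As drawn, O6 and C4 stand on the same side of the C5-C8 double bond, with the methyl group on C8 across from C4.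

Silicon aside, four bonds of the frame are redrawn. C8-O6 rises to a double bond, and C5-C8 drops to a single bond. C4-C5 rises to a double bond, and O2-C4 drops to a single bond. New in the product `C[C:8](=[O:6])/[CH:5]=[C:4](\[O:2][SiH:9](C)C)C1OCCO1`: C8 bears O6 as a ketone oxygen, and C4 bears O2 with the dimethylsilyl group on it. O2 and C8 stand on the same side of the new double bond.

Electronic energies in the gas phase, barriers from the reactant at its lowest located minimum; both levels on geometries from B3LYP-D3(BJ)/def2-SVP. The barrier of this step: 7.3 kcal/mol at B3LYP/def2-SVP; 6.1 kcal/mol at B3LYP-D3(BJ)/def2-SVP; the move, -1.2 kcal/mol. Eight of ten of the 100 steps of its class computed alike show a move between -0.9 kcal/mol and +0.4 kcal/mol, with a median of -0.3 kcal/mol: this step lies under the lower end of that span. The class's median move, -0.3 kcal/mol, is small: what counts on a next step of this class computed alike is the allowance: the barrier at B3LYP/def2-SVP with the median added came within 0.7 kcal/mol of the barrier at B3LYP-D3(BJ)/def2-SVP in eight of ten or more of these steps. For this step the sum did not come within the allowance: 7.0 kcal/mol, 0.9 kcal/mol from its barrier at B3LYP-D3(BJ)/def2-SVP; with nothing added the two barriers lie 1.2 kcal/mol apart; this step is one of the 100 steps counted.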